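`c1ccc(C[C:5](CSc2cnnn2-c2ccccc2)=[O:4])cc1.[RuH2:1]<-1<-2(<-[C-]#[O+])<-[NH:6](CC[P]1(C(C)C)C(C)C)CC[P]2(C(C)C)C(C)C`

Both sides of the step keep the same framework: the second hydride on Ru1, the proton H6 on N6, and the benzyl group and the methylene group on C5, the latter leading through sulfur to a triazole ring that carries a phenyl group on nitrogen. The partners are a ruthenium dihydride pincer complex and a benzyl ketone: `c1ccc(C[C:5](CSc2cnnn2-c2ccccc2)=[O:4])cc1.[RuH2:1]<-1<-2(<-[C-]#[O+])<-[NH:6](CC[P]1(C(C)C)C(C)C)CC[P]2(C(C)C)C(C)C>>c1ccc(C[C@H:5](CSc2cnnn2-c2ccccc2)[O-:4])cc1.[RuH+:1]<-1<-2(<-[C-]#[O+])<-[NH:6](CC[P]2(C(C)C)C(C)C)CC[P]1(C(C)C)C(C)C`. The step is a hydride transfer from ruthenium to a carbonyl carbon, which gives an ion pair. The ligands on Ru1 at the start include carbon monoxide and an amine pincer with two diisopropylphosphino arms. A neural network potential named OrbMol v2 produced both geometries and energies. The two molecules form a single complex at the start. As drawn, C5-H1 forms, and Ru1-H1 breaks.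

The forecaster was given the drawing, the kind of step, the method and a note on the starting form, but no number. The forecaster began at the metal, where it judged that the hydrides, set opposite each other, weaken each other's bonds, leaving H1 unusually hydridic despite the carbon monoxide. It expected H6 to hydrogen-bond to O4, holding the carbonyl in place and stabilising the negative charge building there. It judged the carbonyl at C5 modestly activated by the electron-withdrawing sulfur-bearing methylene group, with the benzyl group adding only moderate bulk, and it reasoned that the transfer runs outer-sphere, with no direct coordination of the ketone to the metal. It expected a low barrier from the hydrogen-bonded start and reasoned that the end lies slightly uphill: charge separation costs energy in the gas phase, yet the alkoxide stays held by H6 and can lean towards the cationic metal, whose vacant site the remaining hydride also stabilises. It allowed that strong electrostatic attraction could bring the end nearer to neutral. For a slightly endothermic step it placed the saddle somewhat past the midpoint but not fully product-like, with Ru1-H1 clearly stretched and C5-H1 still long.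

Geometry comes first, then energy. C5-H1 is 1.62 Å at the saddle; for C5-H1 at the transition state the forecast was 1.60 Å, 0.02 Å too short. Ru1-H1 is 1.79 Å in the transition state; the forecast of 1.80 Å for Ru1-H1 in the transition state was 0.01 Å too long. O4···H6 stands at 2.04 Å at the transition state, and N6-H6 measures 1.03 Å in the transition state. At the saddle point the angle Ru1-H1-C5 comes to 143°, while the angle N6-H6-O4 measures 142° in the transition structure. O4-C5 is 1.25 Å at the saddle point, and Ru1-N6 measures 2.18 Å in the transition state. The step ends at an ion pair, in which O4 is held by H6 on N6. The drawing omits it, but at the end H1 is still held by Ru1 as well. Bond lengths at the start and the end are left out, as too few were checked.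

OrbMol v2 aims to copy ωB97M-V/def2-TZVPD, and a small network taught at this level on similar steps corrected its electronic energies. Zero-point energy is missing from the electronic energies, while a hydrogen moves in this step. Gas-phase electronic energy is meant, counted from the starting form. The forward step carries a 6.4 kcal/mol barrier. The start is one located arrangement of the partners, in one conformer, which need not be the lowest. The second minimum sits 3.4 kcal/mol above the first, which leaves a barrier that comes to 3.0 kcal/mol for the way back. For the barrier the forecast was 9.0 kcal/mol, 2.6 kcal/mol too high; the guess for the end minus the start, 3.0 kcal/mol, ended up 0.4 kcal/mol too low. The remaining steps of the cycle were not calculated.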